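Let's begin with what the forecaster could see and what it could not. It had the structures, the bonds that change and the question, and it had no number from any calculation. Here is the reaction as drawn: `NC(=O)c1cn2nc(-c3ccc(Oc4ccccc4)cc3)cc2[n:5]c1.CNC(=O)[CH2:9][Cl:3]>>CNC(=O)[CH2:9][n+:5]1cc(C(N)=O)cn2nc(-c3ccc(Oc4ccccc4)cc3)cc21.[Cl-:3]`. This is an SN2 attack on an alkyl halide by the ring nitrogen of a pyridine-type heteroarene. What can you read off the drawing? N5 is a ring nitrogen of the fused ring system, and C9 is the methylene carbon between the amide carbonyl and the chlorine. N5-C9 forms and C9-Cl3 breaks. Two neutral reactants give a cation and a chloride anion.

How high should the barrier be? The forecaster reasoned that making a cation and an anion from two neutral molecules would be costly. It judged N5 a poor nucleophile, since its lone pair would lie in the plane of an electron-deficient ring that the carboxamide group would drain further. The forecaster thought the large ring system with its aryl ether arm would offset part of that by spreading the positive charge. The forecaster expected the amide carbonyl to activate C9, and it thought the amide hydrogen might lean toward the departing chloride. The forecaster guessed a figure for the barrier from these points.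

What about the lengths at the saddle point? The forecaster expected C9-Cl3 to be strongly stretched, because substantial ionic character would be needed before the new bond paid off. It reasoned that N5-C9 would be fairly advanced, since a charge-separating uphill step should have a late, product-like transition state.

Now the calculation. OrbMol v2, a neural network potential, gave the geometries and energies. Read electronic energy, gas phase, counted from the complex of the two partners, save where noted. How high is the climb? The calculation gives a barrier of 40.9 kcal/mol. The blind forecast of 29.0 kcal/mol for the barrier was 11.9 kcal/mol too low. Only one starting conformer was followed.

What do the two bonds look like at the saddle point? Wiberg bond orders and charges come from GFN2-xTB. You find an N5-C9 bond order of 0.41 at the transition state, beside a C9-Cl3 bond order of 0.44. And where does the charge go? The substrate has given up charge at the transition state, and the chloroacetamide has taken up charge at the transition state.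

Take the new bond. You meet N5-C9 measuring 1.47 Å at the product end of the path, against N5-C9 measuring 1.92 Å at the transition state. The forecast of 1.99 Å for N5-C9 was 0.07 Å too long.

The bond that breaks comes next. The optimised structures have C9-Cl3 measuring 1.78 Å at the reactant end of the path, beside C9-Cl3 measuring 2.38 Å at the transition state. The forecast of 2.32 Å for C9-Cl3 was 0.06 Å too short. The potential was trained to reproduce ωB97M-V/def2-TZVPD.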